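`c1csc([C:3]#[N+:6][O-:7])c1.C[C:9](C)=[CH:4]C(F)(F)F`

Five atoms, C3, N6, O7, C9 and C4, make up the ring in which the bonds change in `c1csc([C:3]#[N+:6][O-:7])c1.C[C:9](C)=[CH:4]C(F)(F)F>>C[C:9]1(C)[O:7][N:6]=[C:3](c2cccs2)[C@H:4]1C(F)(F)F`. The step drawn here, read from left to right, is a 1,3-dipolar cycloaddition of a nitrile oxide to an alkene. Partner A is `[O-:7][N+:6]#[C:3]c1cccs1`, which bears C3, N6 and O7, and partner B is `C[C:9](C)=[CH:4]C(F)(F)F`, which bears C4 and C9. Before any number, what does the drawing itself demand? Two bonds form, C3-C4 and O7-C9, and they close the ring. C4-C9 drops to a single bond, and C3-N6 drops to a double bond. C3 carries a thiophene ring, C4 a trifluoromethyl group and one hydrogen, C9 two methyl groups.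

The drawing leaves the rest open. Is there an intermediate between the two ends, or a single passage? How far has each new bond come at the saddle point, and does one of them lead? Which partner gives electrons, and what does each pay for the bending?

On the question of the passage, the path runs in one stage. What does the saddle point look like? The optimised structure has 2.25 Å for C3-C4 and 2.23 Å for O7-C9 at the transition state. For scale, the closed ring has a C3-C4 distance of 1.52 Å at the product end of the path and an O7-C9 distance of 1.46 Å. A second measure is wanted, and bond orders are Wiberg bond orders in the IAO basis and charges are IAO charges, at B3LYP-D3(BJ)/def2-SVP. The bond order of C3-C4 at the transition state, 0.27, and that of O7-C9, 0.23, are about the same, and C3-C4 and O7-C9 are about equally far along at the transition state. The two multiple bonds show a C3-N6 bond order of 2.05 at the transition state and a C4-C9 bond order of 1.53. Where between reactant and product does this structure lie? The saddle point is early, and the two forming bonds have made 27% of their change in bond order on average at the transition state.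

Which partner gives electrons? The saddle point carries a net charge of -0.02 e on partner A at the transition state and a net charge of 0.02 e on partner B at the transition state. The frontier orbitals are a second witness, and the gap from the HOMO of partner A to the LUMO of partner B at B3LYP-D3(BJ)/def2-SVP, 5.8 eV, and the gap from the HOMO of partner B to the LUMO of partner A at B3LYP-D3(BJ)/def2-SVP, 5.7 eV, are about the same.

Now the energies, and here the level is ωB97M-V/def2-TZVP//B3LYP-D3(BJ)/def2-SVP in the gas phase, energies are told in electronic energy and a barrier is measured from the complex of the two partners, save where something else is named. What does the bending cost each partner? The electronic distortion energy of partner A at B3LYP-D3(BJ)/def2-SVP in the gas phase, 19.1 kcal/mol, is larger than that of partner B, 6.7 kcal/mol. Against that cost stands an electronic interaction energy of -19.5 kcal/mol between the two distorted partners at the transition state at B3LYP-D3(BJ)/def2-SVP in the gas phase. How high is the climb, then? The calculation gives a barrier of 18.4 kcal/mol above the complex of the two partners, in electronic energy at ωB97M-V/def2-TZVP//B3LYP-D3(BJ)/def2-SVP in the gas phase. And where does the step end? The closing figure is a reaction energy that comes to -42.4 kcal/mol between the minima at the two ends of the path, in electronic energy at ωB97M-V/def2-TZVP//B3LYP-D3(BJ)/def2-SVP in the gas phase.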